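Student: If I put an amino group on the carbon that becomes the imine carbon, what happens to the barrier of this fragmentation?

Let us read the two structures as drawn. The amino member is `C[NH:2][CH:4](N)[CH:7]=O` and the hydrogen member is `C[NH:2][CH2:4][CH:7]=O`. In both, N2 carries a methyl group and H2, C4 sits between N2 and the aldehyde carbon C7, and C7 carries the oxygen. The one thing that varies is the group on C4: an amino group in one case, a hydrogen in the other. That position is on a reacting atom itself. Written out, the amino case is `C[NH:2][CH:4](N)[CH:7]=O>>C/[N:2]=[CH:4]/N.O=[CH2:7]`. C4-C7 breaks, N2-H2 breaks, and C7-H2 forms. C4-N2 rises to a double bond. The products are an imine and formaldehyde, and the reacting atoms N2, C4, C7 and H2 form a ring of four atoms at the transition state.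

What would one think with the structures alone? The forecaster reasoned that C4 would take on positive, iminium-like character at the saddle point. It reasoned that a lone pair next to C4 could spread this charge over two nitrogens. The forecaster also expected the amino product to be stabilised by conjugation of the amino group with the new double bond. It thought that the two nitrogens on one carbon would steady the reactant only slightly. The forecaster expected the amino member to have the lower barrier, by a moderate but clear margin.

Before any energy, the conventions: the level is B3LYP-D3/TZVP in the gas phase and the energies are given in electronic energy, unless something else is named; a barrier is counted from the reactant as the data set optimised it on its own. The energies are the RGD1 data set's own, at B3LYP-D3/TZVP; the set assigned each saddle point to its reaction with a trained classifier and reports no path followed from any of them at a DFT level; bond orders and charges are ours, at B3LYP-D3(BJ)/def2-SVP on the data set's geometries. On which member: the blind forecast that the amino member would have the lower barrier holds: the barrier in electronic energy at B3LYP-D3/TZVP in the gas phase (above the reactant as the data set optimised it on its own) for the amino member, 79.8 kcal/mol, is lower than that for the hydrogen member, 80.9 kcal/mol. As for the size of the gap, the blind forecast of 4.0 kcal/mol for the gap by which the amino member would lie below the other, both barriers taken in electronic energy at B3LYP-D3/TZVP in the gas phase (above the reactant as the data set optimised it on its own), came out 2.9 kcal/mol too large. From one member to the other, the barrier in electronic energy at B3LYP-D3/TZVP in the gas phase (above the reactant as the data set optimised it on its own) of the amino member lies 1.1 kcal/mol below that of the hydrogen member.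

Now the two saddle points, side by side. A word on the quantities: the bond orders are of Wiberg's kind, in the IAO basis and the charges are IAO charges, at B3LYP-D3(BJ)/def2-SVP on the data set's geometries. The varied group stands on C4. The bond to ask about next is C4-C7. For the amino member, at the transition state of the amino member, N2-H2 is further along than C4-C7, and C7-H2 is further along than C4-C7 at the transition state of the amino member. Turning to the other case, at the transition state of the hydrogen member, N2-H2 is further along than C4-C7, and at the transition state of the hydrogen member, C7-H2 is further along than C4-C7. On position, the transition state is central in both members. Across the pair, the two members are about the same in the share of its change in bond order that C7-H2 has made, the share of its change in bond order that N2-H2 has made, the share of its change in bond order that C4-C7 has made, the charge on H2 and the charge on C7, all at the transition state.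

What differs sits on the substituted carbon: the charge on C4 at the transition state of the amino member, 0.06 e, is more positive than that at the transition state of the hydrogen member, -0.19 e. Its neighbour carries -0.20 e on N2 at the transition state of the amino member, against -0.18 e on N2 at the transition state of the hydrogen member.

The product sides remain: the reaction energy in electronic energy at B3LYP-D3/TZVP in the gas phase (between the molecules of the two sides, each as the data set optimised it on its own) for the amino member, 11.9 kcal/mol, is lower than that for the hydrogen member, 24.4 kcal/mol.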